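The forecaster pictured a vinyl carbon handed from oxygen to nitrogen over a short bridge. I keep that thought in mind and look at the drawing myself.

The reactant is `C=[CH:3][O:4]/[C:7](N)=[N:2]\O`. The product is `C=[CH:3][N:2](O)[C:7](N)=[O:4]`. C3 is bonded to O4 in the reactant. In the product it is bonded to N2. C3-O4 breaks. N2-C3 forms. C7 is bonded to both heteroatoms on both sides. N2-C7 drops to a single bond. C7-O4 rises to a double bond. I count the reacting atoms: C3, O4, C7, N2. That makes a ring of four atoms at the transition state. An amino group is attached to C7 and a hydroxyl group to N2; neither changes its place.

Now the forecast, step by step. The forecaster reasoned that a ring this small would leave the migrating carbon with poor overlap to both heteroatoms at once. It reasoned that the carbon would have to be partly bonded to oxygen and to nitrogen in the same geometry, so the barrier should be very high. The forecaster thought the vinyl group could take up some density and help the migrating carbon. The forecaster thought the amino group would keep C7 supplied with density. The forecaster judged the hydroxyl group on nitrogen to be mostly a bystander.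

On the position of the transition state the forecaster argued from two sides. It expected the product, with its carbonyl group, to be much the more stable side, and it reasoned that this would pull the transition state toward the reactant. It also reasoned that the rigid ring would force both changing bonds to be stretched at once. The forecaster concluded that the transition state would be central. The two changing bonds were both expected to be long at that point, with the new contact to nitrogen expected to be the longer.

I commit to that and turn to the calculation. Geometry comes before anything else. The saddle point shows lengths of 1.80 Å for C3-O4 and 1.90 Å for N2-C3 at the transition state.

Next I want bond orders. A word on terms: by bond order is meant the Wiberg bond order in the IAO basis, by charge the IAO charge, at B3LYP-D3(BJ)/def2-SVP on the data set's geometries. The calculation gives a bond order of 0.50 for C3-O4 at the transition state and a bond order of 0.48 for N2-C3. The two bonds at C7 come next, and the calculation gives a bond order of 1.37 for N2-C7 and a bond order of 1.28 for C7-O4. On how much each of the two has changed: C3-O4 has made 50% of its change in bond order, and N2-C3 has made 43% of its change in bond order. For the pair: on average the two forming and breaking bonds stand at 47% of their change in bond order.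

I check the charges on the three atoms of the shift. The calculation puts 0.09 e on C3, -0.19 e on N2 and -0.42 e on O4.

Now I need energies. The convention: what follows is electronic energy at B3LYP-D3/TZVP in the gas phase wherever nothing else is named, with each barrier counted from the reactant as the data set optimised it on its own. The RGD1 data set reports no path followed from this saddle point at a DFT level; it assigned the saddle point to this reaction with a trained classifier; the energies, at B3LYP-D3/TZVP, are the set's own, and the bond orders and charges are ours, at B3LYP-D3(BJ)/def2-SVP on the set's geometries. The data set lists this step in the opposite direction: the side told here as the reactant is the one that it lists as the product, and the barrier told here is counted from the data set's own energies of the saddle point and of that side.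

How high is the climb? The calculation gives a 45.6 kcal/mol barrier in electronic energy at B3LYP-D3/TZVP in the gas phase (above the reactant as the data set optimised it on its own). What separates the two sides? The calculation gives a reaction energy in electronic energy at B3LYP-D3/TZVP in the gas phase (between the molecules of the two sides, each as the data set optimised it on its own) that comes to -17.7 kcal/mol. For the way back the calculation gives a reverse barrier in electronic energy at B3LYP-D3/TZVP in the gas phase (above the product as the data set optimised it on its own) that comes to 63.3 kcal/mol.

I go through the items one at a time. On the barrier: the blind forecast of 48.0 kcal/mol for the barrier in electronic energy at B3LYP-D3/TZVP in the gas phase (above the reactant as the data set optimised it on its own) lies 2.4 kcal/mol over the calculated value. On the position of the transition state: the blind forecast that the transition state would be central holds: this is a central transition state. On the breaking bond: the blind forecast of 1.85 Å for C3-O4 at the transition state is 0.05 Å longer than the calculated value and counts as a hit. On the forming bond: the forecast of 2.00 Å for N2-C3 is 0.10 Å longer than the calculated value and counts as a hit.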